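`C/[C:3](=[CH:8]/[C:5](c1ccco1)=[O:6])[O:1][CH:2]=O`

In the reactant, C3 bears a methyl group and the oxygen O1, and O1 carries a formyl group whose carbon is C2, with one hydrogen and a carbonyl oxygen of its own. C5 bears a furan ring, attached through the ring carbon next to the ring oxygen, and is doubly bonded to the ketone oxygen O6. Between C3 and C5 stands C8, a carbon with one hydrogen, doubly bonded to C3 and singly bonded to C5. The reaction as drawn is `C/[C:3](=[CH:8]/[C:5](c1ccco1)=[O:6])[O:1][CH:2]=O>>C[C:3](/[CH:8]=[C:5](/c1ccco1)[O:6][CH:2]=O)=[O:1]`. The step drawn here, read from left to right, is a 1,5-shift of an acyl group between the two oxygens of an enol ester of a 1,3-dicarbonyl compound. The acyl group here is the formyl group, and the two oxygens are O1 and O6, separated by the three carbons C3, C8 and C5. Across the C3-C8 double bond, O1 and C5 stand cis as drawn. The bond O6-C2 forms and the bond O1-C2 breaks, so C2 changes its oxygen partner and keeps its hydrogen and its carbonyl oxygen. The chain between the two oxygens exchanges its single and double bonds: C3-O1 rises to a double bond, O6-C5 drops to a single bond, C5-C8 rises to a double bond and C8-C3 drops to a single bond. No bond to the methyl group, the furan ring or the hydrogen on C8 changes. New in the product are an acetyl group, made up of C3, O1 and the methyl group, and a formate oxygen O6 on C5, which stands beside the furan ring and cis to the acetyl group across the new double bond. Counted from the reactant at its lowest located minimum; in this class one molecule passes through the saddle point; all at B3LYP-D3(BJ)/def2-SVP in the gas phase, the geometries and harmonic frequencies too. The energy that vibrations keep at absolute zero, the zero-point energy, differs between starting point and saddle point: that difference is added. 10.8 kcal/mol in electronic energy, 10.4 kcal/mol with zero-point energy: a correction of -0.4 kcal/mol. Over 213 counted reactions of the class: a median of -0.5 kcal/mol, -0.9 kcal/mol to -0.3 kcal/mol for four in five. For a further reaction of the class: its electronic barrier less 0.5 kcal/mol, margin 0.4 kcal/mol: enough in at least four of five counted reactions. What the median correction gives here, 10.3 kcal/mol, misses the computed 10.4 kcal/mol by 0.1 kcal/mol: inside the margin.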